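Student: I have this step in front of me, `O=[C:6]1[CH2:4][CH:8]=[C:5]1C1OCCO1>>O=[C:6]=[C:5](C1OCCO1)[CH:8]=[CH2:4]`, and I can't see where to begin: what actually has to happen?

Tutor: Begin with C6-C4, the one bond that breaks. Around it, C6-C5 rises to a double bond, C8-C4 rises to a double bond, and C5-C8 drops to a single bond.

The step drawn here, read from left to right, is an electrocyclic ring opening of a cyclobutenone to a vinylketene.

Now look at what sits on those atoms. The reactant holds a four-membered ring of carbons, and a five-membered ring with two oxygens is attached to it. That five-membered ring stands on C5. C6 carries the carbonyl oxygen, C4 is a methylene carbon, and C8 holds one hydrogen.

Here is what stays open. How long is C6-C4 at the saddle point? Have the neighbouring bonds reached their new orders by then? Does charge shift on the two carbons that part? How high is the climb, and where does the step end?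

A word on terms before we go through these: by bond order is meant the Wiberg bond order in the IAO basis, by charge the IAO charge, at B3LYP-D3(BJ)/def2-SVP.

The path opens with C6-C4 measuring 1.56 Å at the reactant end of the path and arrives at C6-C4 measuring 2.10 Å at the transition state. How much of that bond is left there? The optimised transition state shows a C6-C4 bond order of 0.45, and C6-C4 stands at 55% of its change in bond order. The neighbouring bonds at that point carry a C6-C5 bond order of 1.28, a C8-C4 bond order of 1.35 and a C5-C8 bond order of 1.42. Where does this put the transition state between the two ends? The saddle point is central, and along the path the bonds change in one stage.

Now the charges on the two parting carbons. For the carbonyl carbon, the calculation has a charge of 0.38 e on C6 at the reactant end of the path, then a charge of 0.40 e on C6 at the transition state. For the methylene carbon, the pair is a charge of -0.30 e on C4 at the reactant end of the path, then a charge of -0.38 e on C4 at the transition state.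

That leaves the energy, and here we need the convention. What follows is electronic energy at ωB97M-V/def2-TZVP on geometries from B3LYP-D3(BJ)/def2-SVP in the gas phase, with each barrier counted from the reactant at its lowest located minimum, wherever nothing else is named.

The climb to the saddle point comes out as a barrier of 29.5 kcal/mol in electronic energy above the reactant at its lowest located minimum at ωB97M-V/def2-TZVP//B3LYP-D3(BJ)/def2-SVP in the gas phase. At the far end of the path, the vinylketene stands at a reaction energy of -2.6 kcal/mol in electronic energy between the reactant and the product, each at its lowest located minimum at ωB97M-V/def2-TZVP//B3LYP-D3(BJ)/def2-SVP in the gas phase.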